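In the ring of four reacting atoms at the saddle point of `C[C:6](C)([OH:2])[CH2:5][N:7](N)N>>C[C:6](C)([N:7](N)N)[CH2:5][OH:2]`, which bonds change, and what correction and margin belong to the barrier of this step?

The steps of one class all share one pattern of changing bonds between the same elements; in this step a carbon-nitrogen bond forms, a carbon-oxygen bond forms, a carbon-nitrogen bond breaks and a carbon-oxygen bond breaks; the members are steps that start from one molecule, taken from two public data sets and computed anew. The sorting looks at the changing bonds and at which of them share an atom, at nothing beyond in the molecule; the members hold up to 9 non-hydrogen atoms.

The reactant `C[C:6](C)([OH:2])[CH2:5][N:7](N)N` is built on two neighbouring carbons, C6 and C5. C6 is a tertiary carbon: it bears two methyl groups and the hydroxyl oxygen O2, which carries one hydrogen, and it has no hydrogen of its own. C5 is a methylene carbon, and its other substituent is N7. This nitrogen has three single bonds, one to C5 and one to each of two terminal amino groups, and it carries no hydrogen. The four reacting atoms are C5, C6, O2 and N7, and each of them stands in two of the changing bonds. For the oxygen, C6-O2 breaks and C5-O2 forms. For the nitrogen, C5-N7 breaks and C6-N7 forms. In the product `C[C:6](C)([CH2:5][OH:2])[N:7](N)N`, C6 bears N7 with its two amino groups beside the two methyl groups, and C5 bears O2 as the hydroxyl group of a primary alcohol.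

In this class one molecule passes through the saddle point; level, geometries and harmonic frequencies: B3LYP-D3(BJ)/def2-SVP, gas phase; both barriers count from the minimum at the reactant end of the path. At absolute zero the vibrations still hold energy, the zero-point energy; its change up to the saddle point corrects the electronic barrier. This step's barrier: 88.6 kcal/mol in electronic energy, 84.6 kcal/mol with zero-point energy; the correction is -4.0 kcal/mol. Over 104 counted steps of the class: a median correction of -4.0 kcal/mol, -4.6 kcal/mol to -2.8 kcal/mol for four in five; this step's correction lies inside that range. A margin of 1.2 kcal/mol around the electronic barrier less 4.0 kcal/mol took in at least four in five of these steps: keep it for a further step. Here: 84.6 kcal/mol with the median correction, 84.6 kcal/mol by the calculation: 0.0 kcal/mol apart, inside the margin.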